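Could you walk me through this step: how high is its barrier, and how long are the new bonds at the transition state?

Gladly. Begin with the drawn structures: `COc1c(/[CH:7]=[CH:5]/C(=O)OCCn2c(C)ncc2[N+](=O)[O-])cccc1.[cH:1]1[cH:8][cH:3][cH:6]o1>>c1cccc(OC)c1[C@@H:7]1[C@H:5]([C@H:1]2[CH:8]=[CH:3][C@@H:6]1O2)C(=O)OCCn1c(C)ncc1[N+]([O-])=O`. On the left stand two molecules. The substrate carries a carbon-carbon double bond, C7-C5. C7 bears a benzene ring with a methoxy group in the ortho position. C5 bears an ester group, and the chain of that ester runs through two methylene groups to a ring nitrogen of a nitroimidazole. The furan is a five-membered ring with one oxygen. C1 and C6 are its two carbons bonded to that oxygen, and C3 and C8 lie between them. On the right, C7-C6 and C5-C1 are new bonds, and the oxygen bridges C1 and C6. In the product C7-C5 turns into a single bond and C3-C8 becomes a double bond.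

This is a Diels-Alder reaction.

Now let us hear what someone could reason from the drawings. The forecaster was shown the drawings, the changing bonds, the method and what was asked, and no number. The forecaster reasoned that the furan would have to give up the stabilization of its ring. It reasoned that the ester group should lower the acceptor orbital of the alkene. The forecaster judged that the aryl group on C7 would lose its conjugation with the double bond. It thought the ortho methoxy group would make the alkene a poorer acceptor. Dispersion contact between the two molecules was expected to work against these costs. The forecaster assumed that the nitroimidazole arm would have little electronic effect.

The forecaster expected the two new bonds to differ in length at the saddle point, though only moderately. It reasoned that the ester group should polarize the alkene and make C7 the electrophilic end. That would favor C7-C6 as the shorter bond. The forecaster thought the aryl group on C7 would reduce the gap.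

Now for the calculation itself.

OrbMol v2 (a neural network potential) yielded energies and geometries. The potential approximates ωB97M-V with def2-TZVPD. A small network trained on like steps at the potential's target DFT level corrected geometries and energies alike.

Numbers mean gas-phase electronic energy, counted from the separated molecules.

For your question about height, the calculation arrives at a barrier that comes to 19.6 kcal/mol. The barrier is that of one starting conformer.

The blind forecast of 20.0 kcal/mol for the barrier turned out 0.4 kcal/mol too high.

Next comes a -7.6 kcal/mol reaction energy between the separate, relaxed molecules of both sides.

Let us look at the bonds one at a time. Charges and Wiberg bond orders were computed with GFN2-xTB. The two new bonds show a C7-C6 bond order of 0.44 in the transition structure and a C5-C1 bond order of 0.33. The double bond of the substrate appears with a C7-C5 bond order of 1.35. Around the furan ring we find a C6-C3 bond order of 1.27, a C3-C8 bond order of 1.57 and a C8-C1 bond order of 1.29.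

Turning to the lengths you asked about, the optimised structures have C7-C6 at 1.57 Å at the path's product end, beside C7-C6 at 2.00 Å in the transition structure.

The forecast of 2.08 Å for C7-C6 ended up 0.08 Å too long.

The other new bond appears with C5-C1 of length 1.57 Å in the path's last minimum, beside a C5-C1 distance of 2.18 Å in the transition state.

The guess of 2.28 Å for C5-C1 was 0.10 Å too long. The carbonyl group on the alkene lies under the diene (endo), and the other approach is not told here.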